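On the board we have `C1CO[B:3]([CH2:5][C:1]#[CH:8])O1.C=C[CH:4]=[O:2]>>C=C[C@H:4]([CH:8]=[C:1]=[CH2:5])[O:2][B:3]1OCCO1`. Let us read off the groups around the reacting atoms. B3 stands in a five-membered ring, held by two ring oxygens, and its third bond goes to the methylene carbon C5. C5 is joined to C1, and C1 is joined to the terminal carbon C8 by a triple bond. On the other side, C4 is an aldehyde carbon: it carries O2 by a double bond, one hydrogen and a vinyl group. Partner A is `[CH:8]#[C:1][CH2:5][B:3]1OCCO1`, which bears C1, B3, C5 and C8, and partner B is `C=C[CH:4]=[O:2]`, which bears O2 and C4. As drawn, from left to right, this step is a propargylboration of an aldehyde, in which the far end of the triple bond takes the carbonyl carbon over a ring of six.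

What has to change? Two bonds form, C8-C4 and B3-O2, and one breaks, C5-B3. In the drawn product, C1-C5 rises to a double bond, C8-C1 drops to a double bond and O2-C4 drops to a single bond. What do these bonds look like at the saddle point? Which partner gives electrons? How high is the climb, and where does the step end?

Walking from C8 through C1, C5, B3 and O2 to C4, we trace the ring of six that the reacting atoms form at the transition state. The optimised structure has C8-C4 at 2.18 Å and B3-O2 at 1.52 Å and C5-B3 at 1.77 Å at the transition state. Against these we can set a C5-B3 distance of 1.58 Å at the reactant end of the path, a C8-C4 distance of 1.52 Å at the product end of the path and a B3-O2 distance of 1.35 Å.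

How far has each bond come? For this we turn to bond orders, and charges are IAO charges and bond orders are Wiberg bond orders in the IAO basis, at B3LYP-D3(BJ)/def2-SVP. Bond by bond, C8-C4 has covered 32% of the way to its product bond order at the transition state, B3-O2 has covered 65% of the way to its product bond order, and C5-B3 has covered 34% of the way to its product bond order. And the bonds at C1 and the carbonyl carbon? At the saddle point we find a bond order of 1.28 for C1-C5, a bond order of 2.46 for C8-C1 and a bond order of 1.36 for O2-C4.

What about the sequence? Along the path C8-C4 and C5-B3 change together, and along the path C5-B3 lags behind B3-O2. The three forming and breaking bonds have made 44% of their change in bond order on average at the transition state. The path has a single stage, and the saddle point is central.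

Now the electrons. We begin with the frontier orbitals: the gap from the HOMO of partner A to the LUMO of partner B at B3LYP-D3(BJ)/def2-SVP, 5.0 eV, is smaller than the gap from the HOMO of partner B to the LUMO of partner A at B3LYP-D3(BJ)/def2-SVP, 8.1 eV. Then we look at the charge on each partner, where partner B has given up 0.10 e of charge at the transition state and partner A has taken up 0.10 e of charge at the transition state.

That leaves the energies, and unless something else is named, an energy here is a free energy (low modes after Grimme, 1 atm) at M06-2X/def2-TZVP on geometries from B3LYP-D3(BJ)/def2-SVP in the gas phase and a barrier is counted from the complex of the two partners. For the climb, the calculation gives a 17.1 kcal/mol barrier above the complex of the two partners, in free energy (low modes after Grimme, 1 atm) at M06-2X/def2-TZVP//B3LYP-D3(BJ)/def2-SVP in the gas phase. Where does the step end? Next comes a reaction energy that comes to -29.0 kcal/mol between the minima at the two ends of the path, in free energy (low modes after Grimme, 1 atm) at M06-2X/def2-TZVP//B3LYP-D3(BJ)/def2-SVP in the gas phase.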